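The forecaster was shown the two drawn structures, the list of bonds that change, and the method to be used; no energy, length or bond order was available to it. The reactant `NC(=O)[C:9]1(N)[O:5][O:2]1` carries a three-membered ring made of C9, O5 and O2, and C9 also bears an amino group and a carbamoyl group. In the product `N/C([O-])=[C:9](/N)[O+:5]=[O:2]` the ring is open. C9-O2 breaks, O5 stays attached to C9 and to O2, and O2 becomes the terminal oxygen of the chain. The product is drawn with a formal positive charge on O5 and a formal negative charge on the oxygen of the former carbamoyl group.

The forecaster reasoned that the amino nitrogen on C9 could feed its lone pair into the opening carbon-oxygen fragment. It reasoned also that the carbamoyl carbonyl could take up electron density on the other side. Both effects were expected to stabilise the open form, and they should in the forecaster's view stabilise the transition state too. The barrier was therefore expected to lie below that of an unsubstituted ring of this kind. On geometry, the forecaster argued that the conjugation would engage only once the ring bond had stretched considerably. It thought that the stretch would stop short of the open geometry, and it guessed a central transition state.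

Turning to the calculation, the path runs in one stage, and the reacting atoms form a ring of three atoms at the saddle point. The geometry is taken up through the breaking bond. The optimised path has C9-O2 measuring 1.41 Å at the reactant end of the path and C9-O2 measuring 2.06 Å at the transition state. For this distance, the forecast of 2.05 Å for C9-O2 is 0.01 Å shorter than the calculated value and counts as a hit.

The electronic description needs a convention: by bond order is meant the Wiberg bond order in the IAO basis, by charge the IAO charge, at B3LYP-D3(BJ)/def2-SVP. The saddle point shows a bond order of 0.20 for C9-O2 at the transition state and a bond order of 1.24 for C9-O5. Expressed as progress, C9-O2 has made 90% of its change in bond order. The terminal oxygen carries a charge of -0.26 e on O2 at the reactant end of the path and a charge of -0.48 e on O2 at the transition state. The ring carbon has a charge of 0.45 e on C9 at the reactant end of the path and a charge of 0.42 e on C9 at the transition state. Regarding the place of the saddle point along the path, the blind forecast that the transition state would be central does not hold: the saddle point is late.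

The energies remain, and their convention is fixed once: what follows is electronic energy at ωB97M-V/def2-TZVP on geometries from B3LYP-D3(BJ)/def2-SVP in the gas phase wherever nothing else is named, with each barrier counted from the minimum at the reactant end of the path. Between reactant and product the computed path has a 13.0 kcal/mol reaction energy in electronic energy between the minima at the two ends of the path at ωB97M-V/def2-TZVP//B3LYP-D3(BJ)/def2-SVP in the gas phase. The ring opening passes over a 21.7 kcal/mol barrier in electronic energy above the minimum at the reactant end of the path at ωB97M-V/def2-TZVP//B3LYP-D3(BJ)/def2-SVP in the gas phase. The blind forecast of 17.0 kcal/mol for the barrier in electronic energy above the minimum at the reactant end of the path at ωB97M-V/def2-TZVP//B3LYP-D3(BJ)/def2-SVP in the gas phase lies 4.7 kcal/mol under the calculated value.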